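Which bonds have to be made and broken in `F[C:9][F:4].F[C:3]#[C:1]c1ccccc1>>F[C@:9]1([F:4])[C:3](F)=[C:1]1c1ccccc1`? As drawn, from left to right, this step is an addition of a singlet carbene to an alkyne (a cyclopropene forms). Look at the left side and you see two separate molecules. `F[C:9][F:4]` is the carbene: C9 holds two fluorine atoms, one of them labelled F4, and as drawn it has two bonds in all. `F[C:3]#[C:1]c1ccccc1` is the alkyne: C3 and C1 are joined by a triple bond, with a fluorine on C3 and a phenyl group on C1. On the right stands a single molecule, the cyclopropene `F[C:3]1=[C:1](c2ccccc2)[C:9]1(F)[F:4]`. What is new there? You count two new bonds: C9-C3 forms and C9-C1 forms, each a single bond from the carbene carbon to one end of the alkyne. What is gone? C3-C1 drops to a double bond, and one of its three bonds has disappeared. Now count the bonds at C3, and you get four on either side: its third bond to C1 is traded for the new bond to C9. C1 makes that trade too, giving up its third bond to C3 for its new bond to C9. And the carbene carbon? C9 has four bonds on the right, where it had two on the left. The product holds a three-membered ring, and the double bond lies inside it. Each reaction energy is the difference between the separate, relaxed molecules of the two sides: what the product side has, less what the reactant side has; in this class two molecules become one; the geometries, the harmonic frequencies and the energies all come from one level, B3LYP-D3(BJ)/def2-SVP in the gas phase; free energies are for ideal gases at 298.15 K, each species at 1 atm. This step has an electronic reaction energy of -65.2 kcal/mol; in free energy it stands at -50.2 kcal/mol: a correction of +15.0 kcal/mol. +12.3 kcal/mol is the entropy term by itself: two freely moving molecules have become one, which trades translation and rotation for vibration; the rest of the correction, +2.7 kcal/mol, is zero-point energy and thermal enthalpy. Whatever the class, over 22,021 computed steps in which two molecules become one, the largest with 28 non-hydrogen atoms, the median correction is +18.1 kcal/mol, four in five from +16.1 kcal/mol to +19.7 kcal/mol; where no class is known, add 18.1 kcal/mol to the electronic reaction energy and keep a margin of 2.0 kcal/mol. The margin is too narrow for some kinds of joining, though, whose correction is only about 15 kcal/mol. In this one class 239 steps are counted: median correction +16.0 kcal/mol, four fifths of them between +15.2 kcal/mol and +16.9 kcal/mol; this step lies under that range. On a further step of the class the estimate of the reaction energy in free energy is its electronic reaction energy plus 16.0 kcal/mol, give or take 0.9 kcal/mol, as far as that range reaches from the median; both margins are on the correction between the two kinds of energy, neither on the level's own error. On this step the coarser rule gives -47.1 kcal/mol against -50.2 kcal/mol computed: 3.1 kcal/mol apart, outside the coarser rule's margin of 2.0 kcal/mol. The class's rule, worked likewise: -65.2 kcal/mol plus 16.0 kcal/mol gives -49.2 kcal/mol, 1.0 kcal/mol from the computed -50.2 kcal/mol, outside the class's margin of 0.9 kcal/mol; of the two the class's rule lands nearer.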